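Question: for the thermal rearrangement of `C[C:1](=O)[C@@:2]1(C)[C@H:4](C)[C:3]1(C)C` to `CC(=O)[C@H](C)C(C)=C(C)C`, how high is the barrier, how long are the two breaking bonds at the saddle point, and where on the path does the saddle point lie?

The forecaster thought of an acyl migration across the three-membered ring when it saw the two structures. The structures as drawn give the frame. C1 is the carbonyl carbon of the acetyl group. C2, C3 and C4 are the three ring carbons of the reactant. C2 carries the acetyl group and a methyl group, C3 carries two methyl groups, and C4 carries one methyl group and a hydrogen. In the labelled form the step is `C[C:1](=O)[C@:2]1(C)[C:3](C)(C)[C@H:4]1C>>C[C:1](=O)[C@H:4](C)[C:2](C)=[C:3](C)C`. The bond C4-C1 forms. The bond C2-C1 breaks, and the ring bond C3-C4 breaks. The bond C2-C3 rises to a double bond, so the product is an open chain with a tetrasubstituted alkene next to the carbon that now bears the acetyl group.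

The forecaster reasoned that opening the small ring and making the alkene should drive the step. It reasoned that C1 would have to bridge C2 and C4 through weak partial bonds to both. It expected the ring bond C3-C4 to be stretched in that same arrangement. The forecaster judged that the carbonyl group could offer only limited help to whatever character develops at C1. It expected the methyl groups on C2 and C3 to ease the climb by supporting the emerging alkene. Its guessed barrier came out of weighing these points.

For the geometry, the forecaster argued that the acetyl group would have to swing clear of C2 to reach C4. It therefore expected C2-C1 to be largely broken at the saddle point. The forecaster thought that the cleavage of C3-C4 should trail a little, since it pictured that cleavage as tied to the arrival of the acetyl group at C4 and to the growth of the double bond. The forecaster assumed all three bonds to be about midway, and it concluded that the saddle point should be central.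

Now the calculation, beginning with the geometry. The four reacting atoms C1, C2, C3 and C4 form a ring of four atoms at the saddle point, and the path runs in one stage. The migrating bond starts from a C2-C1 distance of 1.51 Å at the reactant end of the path, and the optimised saddle point has a C2-C1 distance of 1.70 Å at the transition state. For this bond, the forecast of 2.20 Å for C2-C1 is 0.50 Å longer than the calculated value. The ring bond is the next to look at: it starts from a C3-C4 distance of 1.50 Å at the reactant end of the path and reaches a C3-C4 distance of 2.10 Å at the transition state. The forecast of 2.02 Å for C3-C4 is 0.08 Å shorter than the calculated value and counts as a hit. The new bond shows a C4-C1 distance of 1.55 Å, to be set beside a C4-C1 distance of 1.54 Å at the product end of the path.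

How far has each bond come? A convention is needed here: by bond order is meant the Wiberg bond order in the IAO basis, by charge the IAO charge, at B3LYP-D3(BJ)/def2-SVP. On that scale C4-C1 has covered 88% of the way to its product bond order at the transition state, while C3-C4 has covered 61% of the way to its product bond order. For the bond that the acetyl group leaves, C2-C1 has covered 35% of the way to its product bond order. The forecaster's guess that the cleavage of C3-C4 would trail that of C2-C1 does not hold: C3-C4 is further along. The bond between the two remaining ring carbons appears as C2-C3 with a bond order of 1.33. Over the whole set, the three forming and breaking bonds have made 61% of their change in bond order on average, and the calculation assigns a synchronicity of 0.78 at the transition state. Concerning the place of the saddle point on the path, the blind forecast that the transition state would be central does not hold: the transition state is late.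

The energies remain, and their convention comes with them: unless something else is named, an energy here is an electronic energy at ωB97M-V/def2-TZVP on geometries from B3LYP-D3(BJ)/def2-SVP in the gas phase, and a barrier is counted from the minimum at the reactant end of the path. The two ends of the path are linked by a reaction energy in electronic energy between the minima at the two ends of the path at ωB97M-V/def2-TZVP//B3LYP-D3(BJ)/def2-SVP in the gas phase that comes to -6.8 kcal/mol. Two other functionals can be asked about the height of the climb. One returns a 68.4 kcal/mol barrier in electronic energy above the minimum at the reactant end of the path at B3LYP-D3(BJ)/def2-SVP in the gas phase. The other returns a 68.2 kcal/mol barrier in electronic energy above the minimum at the reactant end of the path at M06-2X/def2-TZVP//B3LYP-D3(BJ)/def2-SVP in the gas phase. The reference value for this answer is a 67.9 kcal/mol barrier in electronic energy above the minimum at the reactant end of the path at ωB97M-V/def2-TZVP//B3LYP-D3(BJ)/def2-SVP in the gas phase. On the height, the blind forecast of 41.0 kcal/mol for the barrier in electronic energy above the minimum at the reactant end of the path at ωB97M-V/def2-TZVP//B3LYP-D3(BJ)/def2-SVP in the gas phase lies 26.9 kcal/mol under the calculated value.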